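`CC(=O)O[C:3]1=[CH:7]CCC[C@@H:9]1[N:8]=[N+:4]=[N-:6]`

You have to make N6-C7 and break N8-C9 in this reaction: `CC(=O)O[C:3]1=[CH:7]CCC[C@@H:9]1[N:8]=[N+:4]=[N-:6]>>CC(=O)O[C:3]1=[CH:9]CCC[C@H:7]1[N:6]=[N+:4]=[N-:8]`. The step drawn here, read from left to right, is a [3,3]-sigmatropic shift of an allylic azide (Winstein rearrangement). The two sides of this step are mirror images of one molecule, which a drawing without stereo marks does not show: the step is degenerate.

What are you looking at in the reactant? It is a six-membered carbon ring with one double bond, C3=C7, and three methylene groups in the stretch that leads from C7 round to C9. C3 bears the oxygen of an acetate ester. C9 is the ring neighbour of C3 on the other side; it bears one hydrogen and the azide group, attached through N8, and it is the stereocentre as drawn. Along the azide chain you go from N8 through the central N4 to N6, the free end. Where does N6 find its new partner? At C7, the alkene carbon that bears a hydrogen. As N6-C7 forms, C3-C7 drops to a single bond. N8-C9 breaks, and C9-C3 rises to a double bond. What is new in the product? C7 is now the stereocentre, bearing the azide through N6, and N8 is the free end of the chain.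

Both barriers are electronic energies in the gas phase, counted from the reactant at its lowest located minimum, on geometries from B3LYP-D3(BJ)/def2-SVP. From B3LYP-D3(BJ)/def2-SVP to ωB97M-V/def2-TZVP this step's barrier goes from 26.4 kcal/mol to 28.5 kcal/mol: by +2.1 kcal/mol. In its class 141 steps are computed alike, median move +2.3 kcal/mol; eight of ten are found in the span from +1.5 kcal/mol to +3.1 kcal/mol: this step lies inside that span. The barrier at ωB97M-V/def2-TZVP of a next step computed alike is estimated by its barrier at B3LYP-D3(BJ)/def2-SVP with the class's median added, give or take 0.8 kcal/mol: eight of ten or more of the steps counted came within the allowance. With no median added, this step's two barriers, 26.4 kcal/mol and 28.5 kcal/mol, are 2.1 kcal/mol apart; after the median is added the sum, 28.7 kcal/mol, stands 0.2 kcal/mol away, within the allowance. None of the 141 steps counted is this step.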